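In `C[N+:2]([BH-:9](c1ccoc1)c1ccoc1)=[CH2:6]>>C[N:2]([B:9](c1ccoc1)c1ccoc1)[CH3:6]`, the molecule on the left has two furan rings and H9 on B9, and a methyl group and the methylene carbon C6 on N2.

As drawn, from left to right, this step is a hydride shift from boron to carbon in the Lewis adduct of a borane and an imine. The step starts from the Lewis adduct of the borane and the imine, and the B-N bond stays; the saddle point and the path are computed here for that adduct alone, in the gas phase.

What is the molecule on the left? B9 has four bonds, one of them to N2, and bears the formal negative charge. N2 bears the formal positive charge, and its bond to C6 is double. Each furan ring has five members and is joined to B9 through a carbon that has no bond to the ring oxygen.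

What is the molecule on the right? B9 has three bonds, N2 has three single bonds, and neither atom bears a formal charge. C6 is now a methyl carbon with three hydrogens, so N2 carries two methyl groups.

Which bonds change between the two? H9-C6 forms and B9-H9 breaks, as H9 passes from B9 to C6. C6-N2 drops to a single bond.

All barriers rest on electronic energies from B3LYP-D3(BJ)/def2-SVP; the zero of every barrier is the reactant at its lowest located minimum; nothing was optimised in a solvent model: the gas-phase geometries are kept, and the energy in such a model is computed on them as they are. This step's barrier is 31.5 kcal/mol in the gas phase and 33.8 kcal/mol in a conductor-like polarizable continuum model of acetonitrile; the shift with the change of medium is +2.3 kcal/mol. Taking the 108 counted steps of the class together, this change of medium moves the barrier by +2.7 kcal/mol in the median; +1.9 kcal/mol to +3.3 kcal/mol covers eight of ten steps; this step belongs to those counted and lies within that span. As for a further step of this class, the class's rule gives that step's barrier in the conductor-like model of acetonitrile as the one in the gas phase plus 2.7 kcal/mol, the margin being 0.8 kcal/mol (so far does the span reach from its median); the margin is on the shift alone, not on how true the continuum model is. Worked through for this step, 31.5 kcal/mol plus 2.7 kcal/mol equals 34.2 kcal/mol, while the conductor-like model of acetonitrile gives 33.8 kcal/mol, a distance of 0.4 kcal/mol, inside the margin; the barrier in the gas phase, left as it is, lies 2.3 kcal/mol from the value computed in the conductor-like model of acetonitrile.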